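Let us put on the board what the forecaster could see, and what not. It had the two drawings, the list of bonds that change, the level and the medium. It had no number from any calculation.

The reactant is `C=[C:3](/[CH:7]=[O+:6]\[O-:4])[CH3:8]`. C3 carries a terminal methylene group, the methyl carbon C8 and the carbon C7. C7 is double-bonded to O6, which bears the formal positive charge, and O6 is bonded to O4, which bears the formal negative charge. The product is `C=[C:3]1[O:4][O:6][CH:7]1[CH3:8]`, a ring of four atoms made of C3, O4, O6 and C7, with the methylene group outside the ring on C3 and the methyl group now on C7. Setting the two drawings side by side, we read three changes: O4-C3 forms, C8-C7 forms, and C8-C3 breaks. The reacting atoms O4, O6, C7, C3 and C8 make up a ring of five atoms at the transition state.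

Now the reasoning from the drawings alone. The forecaster reasoned that ring closure and methyl shift would happen in a single motion, and it expected this combination to be costly. It argued that the charge delocalisation of the carbon-oxygen-oxygen unit and the vinyl group would be lost as O4 bonds to C3. It thought that the small ring of the product would add to the cost, and that a methyl group bridging two carbons would be poorly stabilised. The forecaster concluded that the barrier should stand well above that of a simple ring closure of such a reactant. For the geometry, the forecaster pictured the methyl group roughly equidistant between C3 and C7, so that C8-C3 should be stretched but not gone. It reasoned that the oxygen would arrive as the methyl leaves, so that O4-C3 should be partly made and long. With bonds partly made and partly broken, the forecaster judged that the transition state would be central.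

We turn to the calculation, geometry before energy. The saddle point shows O4-C3 at 2.00 Å and C8-C7 at 1.82 Å and C8-C3 at 1.99 Å at the transition state. On the two bonds of the methyl carbon: C8-C3 at the transition state, 1.99 Å, is longer than C8-C7, 1.82 Å. A word on terms for what comes next: by bond order is meant the Wiberg bond order in the IAO basis, by charge the IAO charge, at B3LYP-D3(BJ)/def2-SVP on the data set's geometries. On how far each of the three has come: O4-C3 stands at 37% of its change in bond order at the transition state, C8-C7 stands at 56% of its change in bond order, and C8-C3 stands at 62% of its change in bond order. On the oxygen and the departing methyl: at the transition state, O4-C3 is less advanced than C8-C3. For the three as a group, on average the three forming and breaking bonds stand at 52% of their change in bond order at the transition state, and the calculation gives a synchronicity of 0.86 at the transition state. The carbon-oxygen bond of the reactant's charged unit is also touched, and the calculation gives C7-O6 with a bond order of 1.16 at the transition state.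

Now we need energies, and a convention for them: unless something else is named, an energy here is an electronic energy at B3LYP-D3/TZVP in the gas phase, and a barrier is counted from the reactant as the data set optimised it on its own. Bond orders and charges are ours, at B3LYP-D3(BJ)/def2-SVP on the geometries of the RGD1 data set; the energies are that set's own, at B3LYP-D3/TZVP; the set assigned the saddle point to this reaction with a trained classifier, and it reports no path followed from it at a DFT level. For the climb the calculation gives a 70.5 kcal/mol barrier in electronic energy at B3LYP-D3/TZVP in the gas phase (above the reactant as the data set optimised it on its own). Between the two sides it gives a -14.5 kcal/mol reaction energy in electronic energy at B3LYP-D3/TZVP in the gas phase (between the molecules of the two sides, each as the data set optimised it on its own). For the way back it gives a reverse barrier in electronic energy at B3LYP-D3/TZVP in the gas phase (above the product as the data set optimised it on its own) that comes to 85.0 kcal/mol.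

That leaves the verdicts, item by item. On the forming bond to oxygen: the blind forecast of 2.05 Å for O4-C3 at the transition state was 0.05 Å too long, which counts as a hit. On the breaking bond to the methyl carbon: the forecast of 1.95 Å for C8-C3 was 0.04 Å too short, which counts as a hit. On the position of the saddle point: the blind forecast that the transition state would be central holds: the saddle point is central. On the height: the blind forecast of 45.0 kcal/mol for the barrier in electronic energy at B3LYP-D3/TZVP in the gas phase (above the reactant as the data set optimised it on its own) was 25.5 kcal/mol too low.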